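You have two bonds to make in `O=c1o[cH:9][cH:7][cH:5][cH:3]1.CO/[CH:4]=[CH:2]/C=O>>CO[C@H:4]1[C@@H:3]2C(=O)O[C@@H:9]([CH:7]=[CH:5]2)[C@@H:2]1C=O`: C3-C4 and C9-C2. And what has to break? No bond is lost outright; the other changes are changes of bond order. The step drawn here, read from left to right, is a Diels-Alder reaction of a 2-pyrone with an alkene. Which molecule carries the diene? The six-membered lactone ring does, through its carbons C3, C5, C7 and C9: C3 stands next to the carbonyl carbon, and C9 is bonded to the ring oxygen. And the alkene? Its double bond runs from C4, which bears a methoxy group, to C2, which bears a formyl group. C3-C5 drops to a single bond, C7-C9 drops to a single bond, C4-C2 drops to a single bond, and C5-C7 rises to a double bond. What is new in the product? You now have a six-membered carbon ring through C3, C4, C2, C9, C7 and C5, with the lactone bridge spanning C3 and C9, and the methoxy and formyl groups on the neighbouring ring carbons C4 and C2. Geometries from B3LYP-D3(BJ)/def2-SVP; on them electronic energies in the gas phase, barriers from the separated molecules. At B3LYP/def2-SVP this step's barrier is 34.1 kcal/mol, at B3LYP-D3(BJ)/def2-SVP 23.1 kcal/mol: a move by -11.0 kcal/mol. The class's own record, 180 steps computed alike: a median move of -12.4 kcal/mol, eight of ten from -13.5 kcal/mol to -11.0 kcal/mol: this step lies at the upper edge of that span. The barrier at B3LYP-D3(BJ)/def2-SVP of a next step computed alike is estimated by its barrier at B3LYP/def2-SVP with the class's median added, give or take 1.4 kcal/mol: in the class itself that held for eight of ten or more of the steps. On this step itself the barrier at B3LYP/def2-SVP lies 11.0 kcal/mol from the one at B3LYP-D3(BJ)/def2-SVP; the median added brings it to 21.7 kcal/mol, 1.4 kcal/mol away: within the allowance. This step is itself among the 180 steps counted.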